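`[N-:3]=[N+:7]=[O:4].CC(C)(C)[CH:8]=[CH2:5]>>CC(C)(C)[C@H:8]1[O:4][N:7]=[N:3][CH2:5]1`

`[N-:3]=[N+:7]=[O:4].CNC(=O)[CH:8]=[CH2:5]>>CNC(=O)[C@@H:8]1[O:4][N:7]=[N:3][CH2:5]1`

Each of the two reactions drawn here, read from left to right, is a 1,3-dipolar cycloaddition of nitrous oxide to an alkene.

Nitrous oxide is the same partner in both reactions: a chain of three atoms, N3, N7 and O4, with N7 in the middle carrying the positive charge and N3 the negative one as drawn. The reacting part of the alkene is the same too: C8 double-bonded to the methylene end, C5. Two bonds form, O4-C8 and N3-C5, so the two ends of the chain close onto the two alkene carbons. No bond breaks as drawn. O4-N7 drops to a single bond, and C8-C5 drops to a single bond. The one change is the group on C8. In the tert-butyl member it is a tert-butyl group, a carbon bearing three methyl groups. In the methylcarbamoyl member it is a methylcarbamoyl group, a carbonyl carbon that also bears a nitrogen with a methyl group on it. Either way, the group sits directly on an atom that takes a new bond. Each product is a ring of five atoms, C8, O4, N7, N3 and C5, with a double bond between N3 and N7 and the group still on C8.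

Gaps of 1.0 kcal/mol or less are left uncalled; the numbers compared are electronic energies at B3LYP-D3(BJ)/def2-SVP; both members' barriers are counted from the separated molecules; the geometries come from the gas phase for both media. The tert-butyl member comes to a barrier of 21.6 kcal/mol in the gas phase, the methylcarbamoyl member to one of 22.3 kcal/mol; with 0.7 kcal/mol between the two, the barriers are too close to call. In a conductor-like polarizable continuum model of toluene one finds a barrier of 21.7 kcal/mol for the tert-butyl member and of 22.9 kcal/mol for the methylcarbamoyl member; between the two lies a gap of 1.2 kcal/mol, the tert-butyl member being the lower. Between the gas phase and the conductor-like model of toluene the two barriers move by +0.1 kcal/mol (the tert-butyl member) and +0.6 kcal/mol (the methylcarbamoyl member): the gap (the methylcarbamoyl member's barrier less the tert-butyl member's) goes from +0.7 kcal/mol to +1.2 kcal/mol and so moves by 0.5 kcal/mol. With 245 pairs of 216 reactions of this class counted, a single barrier moves by a median of 0.2 kcal/mol, the gap of a pair by a median of 0.2 kcal/mol, signs left aside; eight of ten gaps stay within 0.5 kcal/mol; where the gap is called in the gas phase, in 136 pairs, the order holds in the conductor-like model of toluene in 129, turns in none and is too close to call in 7; this pair is one of those counted. Where a further pair of the class comes in, the gap in the gas phase carries over to the conductor-like model of toluene as it is, within 0.5 kcal/mol in eight cases of ten; the barriers themselves move no further in this class: 0.2 kcal/mol in the median against 0.2 kcal/mol; what is counted is what the change of medium does to a pair's gap, not the error of the continuum model. For this pair the gap's move is 0.5 kcal/mol: within the 0.5 kcal/mol that covers eight cases of ten; too close to call in the gas phase, the pair's order is called in the conductor-like model of toluene: the tert-butyl member has the lower barrier.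

How often such an estimate holds was counted on some computed cases of the class; for further cases it may hold less often.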